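The forecaster thought at once of the five fluorines on the aryl ring. The step as drawn: `Fc1c(F)c(F)[c:8]([C:1](=[O:4])[N-:5][Cl:6])c(F)c1F>>Fc1c(F)c(F)[c:8]([N:5]=[C:1]=[O:4])c(F)c1F.[Cl-:6]`. The step drawn here, read from left to right, is a Hofmann rearrangement of an N-haloamide anion to an isocyanate and a halide ion.

Structures first, for my own reference. The ring has six carbons, and five of them bear fluorine. On the left, ring carbon C8 carries the carbonyl carbon C1, C1 carries O4 and N5, and N5 carries Cl6 and the negative charge. On the right, N5 sits on C8, C1 stands between N5 and O4, and Cl6 has gone off as chloride, so the negative charge now rests on chlorine. One bond forms, C8-N5, and two break, C8-C1 and N5-Cl6. C1-N5 rises to a double bond. The ring itself stays intact on both sides.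

The forecaster mistakenly pictured the nitrogen lone pair pushing toward Cl6, rather than toward the carbonyl carbon C1, as the ring moves in. It reasoned that the ipso carbon C8 would act as an internal nucleophile toward N5. The forecaster argued that five fluorines would drain electron density from the ring and leave C8 a poor donor. An aryl shift with so little help should cost more than one with a plain phenyl ring, and that should raise the barrier. The forecaster judged that the surrounding continuum would ease the loss of chloride, but that it would not remove the penalty of a poor migrating group. It also expected the transition state to be pushed late on the path. N5-Cl6 would have to be more fully broken before the ring commits to N5, so that bond should be stretched well beyond its normal length. C8-N5 should be only partly formed at that point, and C8-C1 should be lengthened but unbroken.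

Now the optimised structures, beginning with the bond to chlorine. In the calculation the reactant has N5-Cl6 measuring 1.80 Å at the reactant end of the path, and the saddle point has N5-Cl6 measuring 2.41 Å at the transition state. The forecast of 2.30 Å for N5-Cl6 was 0.11 Å too short, which counts as a hit.

Next, the new bond to the ring. The saddle point has C8-N5 measuring 1.87 Å. The forecast of 1.98 Å for C8-N5 was 0.11 Å too long, which counts as a hit. The finished isocyanate has C8-N5 measuring 1.37 Å at the product end of the path. The old bond to the carbonyl carbon runs from C8-C1 measuring 1.53 Å at the reactant end of the path to C8-C1 measuring 1.63 Å at the transition state.

What connects the two ends? The path runs in one stage, through a saddle point with a single imaginary frequency of 503i cm-1. Looking at which atoms move in that mode: C8-N5 makes up 48% of the stretching of the three forming and breaking bonds in the imaginary mode, N5-Cl6 makes up 45% of the stretching of the three forming and breaking bonds in the imaginary mode, and C8-C1 makes up 7% of the stretching of the three forming and breaking bonds in the imaginary mode.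

By bond order is meant the Wiberg bond order in the IAO basis, by charge the IAO charge, at B3LYP-D3(BJ)/ma-def2-SVP (with p functions on hydrogen). How far has each bond come at the saddle point? The three drawn changes stand at C8-N5 with a bond order of 0.39 at the transition state, C8-C1 with a bond order of 0.64 and N5-Cl6 with a bond order of 0.33. The isocyanate unit shows C1-N5 with a bond order of 1.62 and O4-C1 with a bond order of 1.63. Counted as progress, N5-Cl6 has made 65% of its change in bond order. Likewise, C8-N5 has made 34% of its change in bond order, and C8-C1 has made 29% of its change in bond order. On average the three forming and breaking bonds stand at 43% of their change in bond order, with a synchronicity of 0.74 at the transition state. The blind forecast that the transition state would be late does not hold: the saddle point is central. As for the sequence, along the path N5-Cl6 changes before C8-N5, and along the path N5-Cl6 changes before C8-C1.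

Charges, each atom beside itself: the chlorine goes from Cl6 with a charge of -0.10 e at the reactant end of the path to Cl6 with a charge of -0.69 e at the transition state, and the nitrogen goes from N5 with a charge of -0.52 e at the reactant end of the path to N5 with a charge of -0.32 e at the transition state.

Now the energies. Barriers are counted from the reactant at its lowest located minimum; unless something else is named they are given in electronic energy with zero-point energy, in a conductor-like polarizable continuum model of water, at ωB97M-V/def2-TZVP//B3LYP-D3(BJ)/ma-def2-SVP (with p functions on hydrogen); the geometries were optimised in that medium too. Overall the step has a -30.3 kcal/mol reaction energy in electronic energy with zero-point energy between the separate, relaxed molecules of the two sides at ωB97M-V/def2-TZVP//B3LYP-D3(BJ)/ma-def2-SVP (with p functions on hydrogen) in a conductor-like polarizable continuum model of water. Turning to the medium, going from the gas phase to a conductor-like polarizable continuum model of dichloromethane at B3LYP-D3(BJ)/ma-def2-SVP (with p functions on hydrogen), both on the geometries optimised in a conductor-like polarizable continuum model of water, in electronic energy, lowers the barrier, counted from the reactant at its lowest located minimum, by 3.4 kcal/mol, and going from the gas phase to a conductor-like polarizable continuum model of water at B3LYP-D3(BJ)/ma-def2-SVP (with p functions on hydrogen), both on the geometries optimised in a conductor-like polarizable continuum model of water, in electronic energy, lowers the barrier, counted from the reactant at its lowest located minimum, by 4.2 kcal/mol.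

Last, the height of the saddle point itself. With the saddle point and the minima on both sides kept as optimised at B3LYP-D3(BJ)/ma-def2-SVP (with p functions on hydrogen), the barrier in electronic energy with zero-point energy above the reactant at its lowest located minimum in a conductor-like polarizable continuum model of water comes to 16.5 kcal/mol at B3LYP-D3(BJ)/ma-def2-SVP (with p functions on hydrogen), 18.1 kcal/mol at B3LYP-D3(BJ)/def2-TZVP, 22.9 kcal/mol at M06-2X/def2-TZVP, 20.2 kcal/mol at PBE0-D3(BJ)/def2-TZVP and 23.2 kcal/mol at ωB97M-V/def2-TZVP. The blind forecast of 27.0 kcal/mol for the barrier in electronic energy with zero-point energy above the reactant at its lowest located minimum at ωB97M-V/def2-TZVP//B3LYP-D3(BJ)/ma-def2-SVP (with p functions on hydrogen) in a conductor-like polarizable continuum model of water was 3.8 kcal/mol too high.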